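How do the two partners in `CC(C)C[C:6]#[N+:5][S-:4].CS[CH:3]=[CH2:7]>>CS[C@@H:3]1[S:4][N:5]=[C:6](CC(C)C)[CH2:7]1` become one ring, and how high is the barrier to that step?

Start with the bonds. C6-C7 and S4-C3 form, C6-N5 drops to a double bond, and C7-C3 drops to a single bond. Those four changes make up the whole step, so let us find each of them in the drawn structures.

Take the left partner. An isobutyl group is attached to C6, C6 is joined to N5 by a triple bond, and N5 is joined to S4. As drawn, N5 bears a formal plus charge and S4 a formal minus charge. C6 and S4 are the two ends of this three-atom unit, and they are the atoms that take on new partners. N5 gains no new neighbour: it stays between C6 and S4.

Now the right partner. Its vinyl group has two carbons joined by a double bond. C3 carries the methylthio group and one hydrogen, and C7 is the methylene end with two hydrogens.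

Which end goes where? The labels tell us. The methylene end C7 joins C6, and C3, the carbon with the methylthio group, joins S4. Now walk around the product: from C3 to S4, from S4 to N5, from N5 to C6, from C6 to C7, and from C7 back to C3. That walk traces a five-membered ring with two heteroatoms side by side, S4 and N5. The product shows no formal charge on either of them. The isobutyl group remains on C6, which now has a double bond to N5, and the methylthio group remains on C3. C3 has four different neighbours in the product: a hydrogen, the sulfur of the methylthio group, S4 and C7. It is therefore a stereocentre.

Energies are electronic, at B3LYP-D3(BJ)/def2-SVP; the barrier is counted from the complex of the two partners; each number in a solvent rests on single points at the gas-phase geometries and is set against the gas phase; 0.5 kcal/mol or less counts as about the same.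

For this step the calculation gives a barrier of 11.7 kcal/mol in the gas phase.

In the conductor-like model acetonitrile raises the barrier by 0.3 kcal/mol and toluene raises it by 0.2 kcal/mol: both count as about the same as in the gas phase.

In SMD acetonitrile raises the barrier by 0.3 kcal/mol and toluene raises it by 0.5 kcal/mol: both count as about the same as in the gas phase.

For each solvent the two continuum models, the conductor-like one and SMD, give barriers within 0.5 kcal/mol of each other.

By charge is meant the IAO charge.

The labelled atoms are S4, N5 and C6 of the left partner and C3 and C7 of the vinyl group: C6-C7 and S4-C3 form, C6-N5 drops to a double bond, and C7-C3 drops to a single bond.

Signs aside, the labelled atoms bear about as much charge at the transition state as at the reactant end of the path.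

Of every 100 steps computed alike whose labelled atoms bear about as much charge, signs aside, at the transition state, acetonitrile in the conductor-like model lowers the barrier in 47, leaves it about the same in 35 and raises it in 18: this step is one of the 35 with about the same barrier; in SMD acetonitrile leaves this step's barrier about the same.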